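`C=CC[N+:9](=[CH2:7])[O-:5].FC(F)(F)C(F)(F)[CH:8]=[CH2:1]`

Five atoms make up the ring in which the bonds change: C7, N9 and O5 from one partner, C8 and C1 from the other. The three-atom partner is `C=CC[N+:9](=[CH2:7])[O-:5]`, in which N9 carries a formal positive charge, O5 a formal negative charge, C7 is a methylene end doubly bonded to N9, and an allyl group hangs on N9. The two-atom partner is `FC(F)(F)C(F)(F)[CH:8]=[CH2:1]`, an alkene whose C8 bears the pentafluoroethyl group while C1 is an unsubstituted methylene end.

The product `C=CC[N:9]1[CH2:7][CH2:1][C@@H:8](C(F)(F)C(F)(F)F)[O:5]1` tells which bonds are at stake. C7-C1 forms and O5-C8 forms, so a ring closes. C7-N9 drops to a single bond, and C1-C8 drops to a single bond as well. The allyl double bond is drawn the same on both sides of the arrow. The arrangement at the saddle point is endo.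

What is open? Where do the reacting atoms stand near the start of the stretch in which the bonds change, and what does that cost? Where on that stretch does the transition state lie, and how high is it? How many stages does the path have? Where does each of the two new bonds reach the midpoint of its change? And where do atoms and energy stand on the product side of the summit?

Two conventions come before any number. For the energies, unless something else is named, an energy here is an electronic energy at B3LYP-D3(BJ)/def2-SVP in the gas phase, and a barrier is counted from the complex of the two partners. For the bonds, bond orders are Wiberg bond orders in the IAO basis.

The things to look at near the reactant end are the two gaps that have to close, the carbon-carbon one and the oxygen-carbon one. In the calculation, at 4% of the stretch of the path in which the bonds change the electronic energy at B3LYP-D3(BJ)/def2-SVP in the gas phase is 2.7 kcal/mol above the complex of the two partners, with C7-C1 at 2.82 Å (bond order 0.06), O5-C8 at 2.57 Å (0.06).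

Next comes the position of the summit. Along the computed path, the transition state comes at 51% of the stretch of the path in which the bonds change. As a verdict on that position, judged by how far the bond changes have come, the transition state is early.

How high is that summit? On the path's own energy surface it stands as a 10.3 kcal/mol barrier in electronic energy above the complex of the two partners at B3LYP-D3(BJ)/def2-SVP in the gas phase. A single-point energy on the same geometries yields a 15.0 kcal/mol barrier in electronic energy above the complex of the two partners at ωB97M-V/def2-TZVP//B3LYP-D3(BJ)/def2-SVP in the gas phase.

Does anything interrupt the course between the two ends? As to its form, the path has a single stage.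

Where does each new bond pass its midpoint? For the carbon-carbon bond, C7-C1 reaches half of its change at 56% of the stretch of the path in which the bonds change. For the oxygen-carbon bond, O5-C8 reaches half of its change at 65% of that stretch.

What remains is the product side of the summit, where the same two distances and their bond orders are again the things to read. There, at 76% of the stretch of the path in which the bonds change the electronic energy at B3LYP-D3(BJ)/def2-SVP in the gas phase is 0.4 kcal/mol below the complex of the two partners, with C7-C1 at 1.75 Å (bond order 0.82), O5-C8 at 1.93 Å (0.61).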